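A: In `C[C@:3]1([CH:4]=O)[CH:2]=[CH:5][CH:8]=[C:6]1c1ccccc1Cl>>C[C:3]1=[C:6](c2ccccc2Cl)[CH:8]=[CH:5][C@@H:2]1[CH:4]=O`, C4-C2 forms. In the same step, C4-C3 breaks.

B: Where does that leave the ring?

A: The drawn ring has five carbons, and it keeps them. C3 starts with four single bonds, to the methyl group, the aldehyde carbon C4 and its ring neighbours C2 and C6. C2 starts with a hydrogen and keeps it, and C6 carries the chlorinated aryl ring on both sides. Around the ring, C3-C6 rises to a double bond, C5-C8 rises to a double bond, C2-C5 drops to a single bond and C8-C6 drops to a single bond.

B: So the aldehyde group passes from C3 to its neighbour C2, and the methyl group stays on C3.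

A: The step drawn here, read from left to right, is a [1,5]-sigmatropic shift of an acyl group around a cyclopentadiene ring.

B: What is open, then? How high is the barrier, counted from where, and what happens to that height at other levels of theory and in other media?

A: Put the numbers on one footing. What follows is electronic energy at ωB97M-V/def2-TZVP on geometries from B3LYP-D3(BJ)/def2-SVP in the gas phase wherever nothing else is named, with each barrier counted from the reactant at its lowest located minimum. The calculation gives a barrier in electronic energy above the reactant at its lowest located minimum at ωB97M-V/def2-TZVP//B3LYP-D3(BJ)/def2-SVP in the gas phase that comes to 13.3 kcal/mol.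

B: The path also begins at a minimum of its own. What does a count from there give?

A: Counting from that end, the step has a barrier in electronic energy above the minimum at the reactant end of the path at ωB97M-V/def2-TZVP//B3LYP-D3(BJ)/def2-SVP in the gas phase that comes to 12.3 kcal/mol.

B: And the same geometries at other levels?

A: Keeping the structures of the saddle point and of the minima on both sides as B3LYP-D3(BJ)/def2-SVP gave them, the barrier in electronic energy above the reactant at its lowest located minimum in the gas phase is 13.3 kcal/mol at B3LYP-D3(BJ)/def2-SVP, 12.4 kcal/mol at M06-2X/6-31G(d), 10.7 kcal/mol at PBE0-D3(BJ)/def2-TZVP, 13.7 kcal/mol at ωB97X-D/def2-SVP and 13.3 kcal/mol at ωB97M-V/def2-TZVP.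

B: Take the level that supplied the geometries as the reference. What does each of the others do to the barrier?

A: Going from B3LYP-D3(BJ)/def2-SVP to M06-2X/6-31G(d)//B3LYP-D3(BJ)/def2-SVP, in electronic energy in the gas phase, moves the barrier, counted from the reactant at its lowest located minimum, by 0.9 kcal/mol, which counts as about the same. Next, going from B3LYP-D3(BJ)/def2-SVP to ωB97X-D/def2-SVP//B3LYP-D3(BJ)/def2-SVP, in electronic energy in the gas phase, moves the barrier, counted from the reactant at its lowest located minimum, by 0.4 kcal/mol, which counts as about the same.

B: And the remaining one?

A: Going from B3LYP-D3(BJ)/def2-SVP to PBE0-D3(BJ)/def2-TZVP//B3LYP-D3(BJ)/def2-SVP, in electronic energy in the gas phase, lowers the barrier, counted from the reactant at its lowest located minimum, by 2.7 kcal/mol.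

B: Now the medium. What do the continuum models of the first solvent give?

A: Going from the gas phase to a conductor-like polarizable continuum model of acetonitrile at B3LYP-D3(BJ)/def2-SVP, in electronic energy, moves the barrier, counted from the reactant at its lowest located minimum, by 0.2 kcal/mol, which counts as about the same. Going from the gas phase to the SMD (solvation model based on density) continuum model of acetonitrile at B3LYP-D3(BJ)/def2-SVP, in electronic energy, moves the barrier, counted from the reactant at its lowest located minimum, by 0.1 kcal/mol, which counts as about the same.

B: And those of the second?

A: Going from the gas phase to a conductor-like polarizable continuum model of toluene at B3LYP-D3(BJ)/def2-SVP, in electronic energy, moves the barrier, counted from the reactant at its lowest located minimum, by 0.1 kcal/mol, which counts as about the same. Going from the gas phase to the SMD (solvation model based on density) continuum model of toluene at B3LYP-D3(BJ)/def2-SVP, in electronic energy, moves the barrier, counted from the reactant at its lowest located minimum, by 0.2 kcal/mol, which counts as about the same.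

B: Where does the step lead?

A: The step has a reaction energy in electronic energy between the minima at the two ends of the path at B3LYP-D3(BJ)/def2-SVP in the gas phase that comes to -1.6 kcal/mol. It has a reaction energy in electronic energy between the minima at the two ends of the path at ωB97M-V/def2-TZVP//B3LYP-D3(BJ)/def2-SVP in the gas phase that comes to -2.7 kcal/mol.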